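Which bonds have to be made in `Fc1c(F)c(F)c([C:8]#[N+:9][CH2-:6])c(F)c1F.CCN(C)[C:2]#[N:5]>>CCN(C)[C:2]1=[N:5][CH2:6][N:9]=[C:8]1c1c(F)c(F)c(F)c(F)c1F`, and what becomes of the bonds already present at the labelled atoms?

As drawn, from left to right, this step is a 1,3-dipolar cycloaddition of a nitrile ylide to a cyano group.

Two bonds have to be made, C8-C2 and C6-N5, and as drawn no bond between two atoms is gone on the product side. C2-N5 is the triple bond of the cyano group on the left, and it drops to a double bond on the right. C8 and N9 are triply bonded on the left and doubly bonded on the right.

Now the two molecules on the left. In the nitrile ylide, C8 carries a pentafluorophenyl group, a benzene ring with fluorine on each of its five remaining carbons. N9 bears a formal positive charge and stands between C8 and C6. C6 is a methylene carbon with two hydrogens and a formal negative charge. The other molecule is neutral: C2 carries N5 at one end and, at the other, an amino nitrogen that bears an ethyl group and a methyl group.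

The product on the right is a neutral ring of five atoms, three carbons and two nitrogens. Its atoms in sequence are C2, N5, C6, N9 and C8, and C8 is bonded to C2. In this ring, C6 stands between the two nitrogens, and N5 and N9 bear no substituent. Neither C2 nor C8 bears a hydrogen.

The geometries come from B3LYP-D3(BJ)/def2-SVP and stay the same at both levels; a reaction energy is the difference between the separate, relaxed molecules of the two sides; the energies are electronic, in the gas phase.

From M06-2X/def2-TZVP to ωB97M-V/def2-TZVP this step's reaction energy goes from -65.8 kcal/mol to -71.4 kcal/mol: a shift of -5.6 kcal/mol.

Over 54 counted steps of this class, shifts run from -4.6 kcal/mol to -3.4 kcal/mol in eight cases of ten, with a median of -4.0 kcal/mol; this step, one of those counted, lies under that span.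

For a further step in this class, the estimate of the reaction energy at ωB97M-V/def2-TZVP is the value at M06-2X/def2-TZVP less 4.0 kcal/mol, usually to within 0.6 kcal/mol, as far as that span reaches from the median; what the margin covers is the shift's spread among the counted steps, not the error of either level.

For this step the rule yields -65.8 kcal/mol less 4.0 kcal/mol, that is -69.8 kcal/mol; the calculation at ωB97M-V/def2-TZVP has -71.4 kcal/mol; the difference, 1.6 kcal/mol, is outside the margin; without the median shift the two values lie 5.6 kcal/mol apart.

How often such an estimate holds was counted on some computed cases of the class; for further cases it may hold less often.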